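`O=[C:9]([N:4]=[N+:2]=[N-:3])[CH2:6]Oc1ccccc1>>[N:3]#[N:2].O=[C:9]=[N:4][CH2:6]Oc1ccccc1`

`O=[C:9]([N:4]=[N+:2]=[N-:3])[CH2:6]Cl>>[N:3]#[N:2].O=[C:9]=[N:4][CH2:6]Cl`

One class holds both reactions shown: taken from left to right as drawn, either one is a Curtius rearrangement.

Both reactions share one reacting core: a single molecule on the left-hand side, in which the carbonyl carbon C9 carries the azide chain N4, N2, N3 and the methylene carbon C6, and two molecules on the right-hand side, dinitrogen and an isocyanate. In the phenoxy member the left-hand side is phenoxyacetyl azide and the isocyanate is phenoxymethyl isocyanate; in the chloro member these are chloroacetyl azide and chloromethyl isocyanate. The dinitrogen consists of N2 and N3 in both. The right-hand side has one new bond, C6-N4, which the left-hand side lacks. Two bonds are gone: C6-C9 and N4-N2. C9-N4 rises to a double bond, and N2-N3, drawn double on the left-hand side, is a triple bond on the right-hand side. The one group changed from one member to the other is the substituent on C6: a phenoxy group in the phenoxy member, a chlorine atom in the chloro member. On each side of each reaction it stands directly on C6, an atom whose bonds change. In the phenoxy member its oxygen is the atom attached to C6, and its benzene ring lies further off.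

The same structures, those optimised in the gas phase, are used in both media; one definition serves both members: right-hand side less left-hand side, taken between the separate, relaxed molecules of the two sides; the four reaction energies are electronic energies, computed at B3LYP-D3(BJ)/def2-SVP; reaction energies are ranked with their signs, the more negative being the lower, and not ranked at 1.0 kcal/mol or less apart.

Taken in the gas phase, the reaction energy is -47.9 kcal/mol in the phenoxy member's case and -46.7 kcal/mol in the chloro member's, so that the phenoxy member lies 1.2 kcal/mol lower.

In a conductor-like polarizable continuum model of acetonitrile the phenoxy member shows a reaction energy of -46.4 kcal/mol, the chloro member one of -45.4 kcal/mol: too close to call, the difference being 1.0 kcal/mol.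

The difference, the chloro member's reaction energy less the phenoxy member's, is itself a reaction energy: that of a formal exchange, the chloro member's reaction run forwards and the phenoxy member's run backwards.

The step from the gas phase to the conductor-like model of acetonitrile changes the reaction energy of the phenoxy member by +1.5 kcal/mol and that of the chloro member by +1.3 kcal/mol; the difference reads +1.2 kcal/mol in the gas phase and +1.0 kcal/mol in the conductor-like model of acetonitrile and so changes by 0.2 kcal/mol.

For 297 pairs from 203 reactions of the class, the median shift of a reaction energy is 0.6 kcal/mol in size, the median change of a difference 0.4 kcal/mol; eight in ten differences change by 0.9 kcal/mol or less; a lower member is named in the gas phase in 148 pairs; in the conductor-like model of acetonitrile that member stays lower in 124, gives way in none, and the call is too close in 24; that count includes this pair.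

Looking ahead to the next pair of this class, carry the difference in the gas phase over unchanged; eight times out of ten the difference in the conductor-like model of acetonitrile lies within 0.9 kcal/mol of that; in 124 of the 148 ranked pairs the lower member stays the same; single reaction energies are shifted more, but less than twice as much: 0.6 kcal/mol against 0.4 kcal/mol in the median; agreement between the two settings is counted; the accuracy of the continuum model is a separate matter.

Carried over unchanged, this pair's difference would be off by 0.2 kcal/mol, within the 0.9 kcal/mol allowed; the ranking that can be given in the gas phase, with the phenoxy member lower, is too close to call in the conductor-like model of acetonitrile.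

How often such an estimate holds was counted on some computed cases of the class; for further cases it may hold less often.

The gas-phase reaction energies are better taken from ωB97M-V/def2-TZVP, which on the same geometries gives -57.0 kcal/mol for the phenoxy member and -55.2 kcal/mol for the chloro member.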